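`[CH:1]#[N+:4][O-:5].CC(=O)/[CH:6]=[CH:8]/N(C)C`

Look at the ring of five atoms in which the bonds change at the saddle point: C1, N4 and O5 from `[CH:1]#[N+:4][O-:5]`, and C6 and C8 from `CC(=O)/[CH:6]=[CH:8]/N(C)C`. What do the drawn structures tell you? C1 carries a hydrogen and is triply bonded to N4, which bears the positive charge, and O5 bears the negative one. In the other molecule C6 holds the acetyl group and C8 holds the dimethylamino group, with a double bond between the two carbons. Now read the product, `CC(=O)[C@@H:6]1[CH:1]=[N:4][O:5][C@H:8]1N(C)C`. C1-C6 forms and O5-C8 forms, two new bonds, and they close a heterocycle. The bond C1-N4 is drawn double in the product, and C6-C8 drops to a single bond. In the shape found for the saddle point, the acetyl carbonyl group is s-cis to the reacting C6-C8 double bond.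

How high is the climb to that saddle point, and how does the answer depend on the level at which you ask? Here you need a convention, so take it down once: what follows is electronic energy at B3LYP-D3(BJ)/def2-SVP in the gas phase wherever nothing else is named, with each barrier counted from the separated molecules. The saddle point and the minima on both sides were optimised at that level, and every other level you will hear is a single point on those structures.

Begin with the geometry's own level. For this step the calculation gives a 7.9 kcal/mol barrier in electronic energy above the separated molecules at B3LYP-D3(BJ)/def2-SVP in the gas phase. The product side comes with a -32.0 kcal/mol reaction energy in electronic energy between the separate, relaxed molecules of the two sides at B3LYP-D3(BJ)/def2-SVP in the gas phase.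

What happens to the number when the dispersion term is left out? You then get a 14.8 kcal/mol barrier in electronic energy above the separated molecules at B3LYP/def2-SVP//B3LYP-D3(BJ)/def2-SVP in the gas phase. Said the other way round, at B3LYP-D3(BJ)/def2-SVP, in electronic energy, the D3(BJ) dispersion term lowers the barrier, counted from the separated molecules, by 6.9 kcal/mol.

Now keep that term and change the basis set. One choice yields a 5.7 kcal/mol barrier in electronic energy above the separated molecules at B3LYP-D3(BJ)/6-31G(d)//B3LYP-D3(BJ)/def2-SVP in the gas phase. As for the shift, going from B3LYP-D3(BJ)/def2-SVP to B3LYP-D3(BJ)/6-31G(d)//B3LYP-D3(BJ)/def2-SVP, in electronic energy in the gas phase, lowers the barrier, counted from the separated molecules, by 2.2 kcal/mol. The next basis set in line yields a 9.7 kcal/mol barrier in electronic energy above the separated molecules at B3LYP-D3(BJ)/def2-TZVP//B3LYP-D3(BJ)/def2-SVP in the gas phase. Here going from B3LYP-D3(BJ)/def2-SVP to B3LYP-D3(BJ)/def2-TZVP//B3LYP-D3(BJ)/def2-SVP, in electronic energy in the gas phase, raises the barrier, counted from the separated molecules, by 1.8 kcal/mol.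

Which other functionals were tried on these structures? There are two. With the one, the computed value is an 11.9 kcal/mol barrier in electronic energy above the separated molecules at ωB97X-D/def2-SVP//B3LYP-D3(BJ)/def2-SVP in the gas phase. For it, going from B3LYP-D3(BJ)/def2-SVP to ωB97X-D/def2-SVP//B3LYP-D3(BJ)/def2-SVP, in electronic energy in the gas phase, raises the barrier, counted from the separated molecules, by 4.0 kcal/mol. With the other, you find a 14.5 kcal/mol barrier in electronic energy above the separated molecules at M06-2X/def2-TZVP//B3LYP-D3(BJ)/def2-SVP in the gas phase. And for this last level, going from B3LYP-D3(BJ)/def2-SVP to M06-2X/def2-TZVP//B3LYP-D3(BJ)/def2-SVP, in electronic energy in the gas phase, raises the barrier, counted from the separated molecules, by 6.6 kcal/mol. Outside that comparison, ωB97M-V/def2-TZVP, which benchmarks usually find more accurate, gives this step a barrier of 12.5 kcal/mol and a reaction energy of -40.9 kcal/mol on the same geometries.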